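I begin with the groups beside the metal, and I want the whole step in view: `C#CC[C@@H]1C[C@H](n2cccc2[C:1](C)=[O:7])C(=O)O1.[IrH+:6]<-1<-2<-3<-4<-5([N:4](S(=O)(C)=O)CC[NH2:5]1)<-[cH-]1[cH]2[cH]3[cH]5[cH]41>>C#CC[C@@H]1C[C@H](n2cccc2[C@@H:1](C)[OH:7])C(=O)O1.[Ir+:6]1<-2<-3<-4<-5([NH:5]CC[N:4]1S(C)(=O)=O)<-[cH-]1[cH]2[cH]3[cH]5[cH]14`

At the start Ir6 bears cyclopentadienyl and a mesylated ethylenediamine. Both geometries and energies were taken from the neural network potential OrbMol v2. An arrow in the drawing shows a ligand atom that lends electrons to the metal, and neighbouring carbons with arrows are held side-on as one unit.

I read on around the metal. Ir6 also carries H6. N4 bears the sulfonyl group, and that group stays on N4 in the end drawing. N5 sits at the far end of the carbon chain and carries H5.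

Then I read the other molecule. It is a ketone. C1 carries a methyl group and O7, and it sits on the pyrrole carbon next to the ring nitrogen. That pyrrole nitrogen is bonded to a lactone ring, at the carbon next to the ester carbonyl carbon. The carbon next to the ring oxygen of the lactone carries a propargyl group, which ends in a terminal alkyne. I see the alkyne and the lactone unchanged in the end drawing.

Which atoms move? What happens here is a transfer of two hydrogens, one from iridium and one from nitrogen, to a carbonyl group. As drawn, C1-H6 and O7-H5 form, and Ir6-H6 and N5-H5 break. The ketone ends as a secondary alcohol, with C1 as a stereocentre.

The drawing leaves some things open. What is the total charge? The whole is neutral, as the charges drawn on the metal and on its ring cancel. Do the partners part company at either end? At the start and at the end the two drawn molecules make up one complex. How do they sit against each other? The aromatic ring on C1 points away from the ring ligand of Ir6, and the opposite arrangement was not computed. How far along is the step at the top of the climb? At the transition state the hydride lies nearer to carbon than to the metal but still bridges both, and the proton is on the move.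

I take the forming bonds now. C1-H6 is 1.23 Å at the saddle point and 1.09 Å in the product form. O7-H5 is 0.97 Å in the product form. No length is given for O7-H5 at the transition state, where the method is less certain.

The breaking bonds come next. Ir6-H6 runs from 1.58 Å in the reactant form to 1.83 Å in the transition structure. N5-H5 passes from 1.02 Å in the reactant form to 1.25 Å at the saddle point.

Then I look at the frame around the moving hydrogens. O7-C1 measures 1.34 Å at the saddle point, against 1.23 Å in the reactant form and 1.44 Å in the product form. Ir6-N5 goes from 2.15 Å in the reactant form to 2.08 Å at the transition state and to 1.91 Å in the product form. Ir6-N4 is 2.07 Å in the transition state, against 2.12 Å in the reactant form and 2.04 Å in the product form. The angle N5-H5-O7 measures 167° in the transition structure.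

Now the energies. OrbMol v2 imitates ωB97M-V/def2-TZVPD, and a small network trained at that level on similar steps corrected the electronic energies. Electronic energies hold no zero-point energy, while a hydrogen moves in this step. Counting starts at the starting minimum, with gas-phase electronic energy. From there I read a climb of 24.2 kcal/mol to the saddle point. Just one starting arrangement and conformer of the partners was followed. The end lies 6.3 kcal/mol above the start. I finish with a return barrier of 17.9 kcal/mol.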